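`CO[c:5]1o[cH:4][cH:7][cH:1]1.C1CC1[CH:6]=[O:8]`

Six atoms make up the ring in which the bonds change at the saddle point: C4, C7, C1 and C5 of the furan, and C6 and O8 of the aldehyde. The furan is `CO[c:5]1o[cH:4][cH:7][cH:1]1`, whose C5 bears a methoxy group; the aldehyde is `C1CC1[CH:6]=[O:8]`, whose C6 bears a cyclopropyl ring. In the drawn structures two bonds form. C4-C6 forms between a ring carbon of the furan and the carbonyl carbon, and C5-O8 forms between the methoxy-bearing carbon and the carbonyl oxygen. Within the furan, C4-C7 drops to a single bond and C1-C5 drops to a single bond, while C7-C1 rises to a double bond. In the aldehyde, C6-O8 drops to a single bond. The outcome is the bicyclic product `CO[C@@:5]12[CH:1]=[CH:7][C@@H:4](O1)[C@@H:6](C1CC1)[O:8]2`, in which C5 carries three oxygen atoms. The saddle point treated in this case is the exo one.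

The saddle point and the minima on both sides were optimised at B3LYP-D3(BJ)/def2-SVP, and every other level discussed is a single point on those structures. What this case can show is therefore limited to one matter. How far does the barrier of this step differ when the energy is evaluated at another level, and in which direction? What part does the dispersion term play at the geometry's own level?

A convention is needed before any energy is quoted: barriers are counted from the separated molecules; unless something else is named they are given in electronic energy, in the gas phase, at B3LYP-D3(BJ)/def2-SVP.

The shifts are taken up ahead of the barriers themselves. For the dispersion term, at B3LYP-D3(BJ)/def2-SVP, in electronic energy, the D3(BJ) dispersion term lowers the barrier, counted from the separated molecules, by 6.7 kcal/mol. For the hybrid with the triple-zeta basis set, in electronic energy in the gas phase, the change from B3LYP-D3(BJ)/def2-SVP to PBE0-D3(BJ)/def2-TZVP//B3LYP-D3(BJ)/def2-SVP moves the barrier, counted from the separated molecules, by 0.9 kcal/mol, which counts as about the same. For the range-separated level, in electronic energy in the gas phase, the change from B3LYP-D3(BJ)/def2-SVP to ωB97X-D/def2-SVP//B3LYP-D3(BJ)/def2-SVP raises the barrier, counted from the separated molecules, by 1.1 kcal/mol.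

The barriers behind these shifts come next, level by level. The geometry's own level yields a 17.1 kcal/mol barrier in electronic energy above the separated molecules at B3LYP-D3(BJ)/def2-SVP in the gas phase. With the dispersion term left out, the calculation finds a 23.8 kcal/mol barrier in electronic energy above the separated molecules at B3LYP/def2-SVP//B3LYP-D3(BJ)/def2-SVP in the gas phase. The next single point gives a 16.2 kcal/mol barrier in electronic energy above the separated molecules at PBE0-D3(BJ)/def2-TZVP//B3LYP-D3(BJ)/def2-SVP in the gas phase. The remaining one gives an 18.3 kcal/mol barrier in electronic energy above the separated molecules at ωB97X-D/def2-SVP//B3LYP-D3(BJ)/def2-SVP in the gas phase.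

How does the product stand relative to the two separate reactants? For the geometry's own level the answer is a reaction energy of 1.7 kcal/mol in electronic energy between the separate, relaxed molecules of the two sides at B3LYP-D3(BJ)/def2-SVP in the gas phase. The dispersion-free single points return a reaction energy of 8.1 kcal/mol in electronic energy between the separate, relaxed molecules of the two sides at B3LYP/def2-SVP//B3LYP-D3(BJ)/def2-SVP in the gas phase. Then comes a reaction energy of -2.9 kcal/mol in electronic energy between the separate, relaxed molecules of the two sides at PBE0-D3(BJ)/def2-TZVP//B3LYP-D3(BJ)/def2-SVP in the gas phase. The series closes with a reaction energy of -2.8 kcal/mol in electronic energy between the separate, relaxed molecules of the two sides at ωB97X-D/def2-SVP//B3LYP-D3(BJ)/def2-SVP in the gas phase.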